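`C1C[N+:3]([O-:7])=[CH:6]C1.c1coc([C:8]#[CH:5])n1>>c1coc([C:8]2=[CH:5][C@H:6]3CCC[N:3]3[O:7]2)n1`

`C1C[N+:3]([O-:7])=[CH:6]C1.COC(=O)C[C:8]#[CH:5]>>COC(=O)C[C:8]1=[CH:5][C@@H:6]2CCC[N:3]2[O:7]1`

The two reactions drawn here belong to one class: read from left to right, each is a 1,3-dipolar cycloaddition of a nitrone to an alkyne.

The one thing that changes between the oxazol-2-yl member and the (methoxycarbonyl)methyl member is the group on C8 of the alkyne. In the oxazol-2-yl member that group is a five-membered oxazole ring, joined through the carbon that lies between its oxygen and its nitrogen. In the (methoxycarbonyl)methyl member it is a methylene carrying a methyl ester. Both alkynes are terminal: C5 carries a hydrogen and C8 carries the group, which therefore sits directly on an atom that gains a new bond. The nitrone is the same in both: a five-membered ring of N3, C6 and three methylene carbons, with N3 double-bonded to C6 and bearing O7, N3 formally positive and O7 formally negative.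

Two bonds form in each reaction: C6-C5 and O7-C8. C6-N3 drops to a single bond, and C5-C8 drops to a double bond. No bond breaks as drawn, and N3 stays joined to O7. Each product has a new five-membered ring of O7, C8, C5, C6 and N3, fused to the old ring along C6-N3. The formal charges are gone, C6 is now a stereocentre carrying one hydrogen, and the changed group stands on C8, next to O7.

Each structure is the one optimised at B3LYP-D3(BJ)/def2-SVP, whatever the level of its energy; gaps of 1.0 kcal/mol or less are left uncalled; the barriers are given in electronic energy, in the gas phase; both members' barriers are counted from the separated molecules.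

At B3LYP-D3(BJ)/def2-SVP, the oxazol-2-yl member has a barrier of 6.2 kcal/mol and the (methoxycarbonyl)methyl member one of 4.1 kcal/mol; the gap is 2.1 kcal/mol, and the lower barrier is the (methoxycarbonyl)methyl member's.

The barriers at ωB97M-V/def2-TZVP are 11.8 kcal/mol for the oxazol-2-yl member and 9.4 kcal/mol for the (methoxycarbonyl)methyl member: the two lie 2.4 kcal/mol apart, and the (methoxycarbonyl)methyl member has the lower barrier.

From B3LYP-D3(BJ)/def2-SVP to ωB97M-V/def2-TZVP the oxazol-2-yl member's barrier moves by +5.6 kcal/mol and the (methoxycarbonyl)methyl member's by +5.3 kcal/mol; the gap between the two, counted as the (methoxycarbonyl)methyl member's barrier less the oxazol-2-yl member's, changes from -2.1 kcal/mol to -2.4 kcal/mol, by 0.3 kcal/mol.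

Across 326 counted pairs of 329 reactions in this class, by size, the median move is 4.8 kcal/mol for a barrier and 0.5 kcal/mol for a gap, and eight gaps of ten move by 0.9 kcal/mol or less; where the gap is called at B3LYP-D3(BJ)/def2-SVP, in 221 pairs, the order holds at ωB97M-V/def2-TZVP in 181, turns in 1 and is too close to call in 39; this pair is among those counted.

If a further pair of this class is in question, the gap at ωB97M-V/def2-TZVP is usually found within 0.9 kcal/mol of the gap at B3LYP-D3(BJ)/def2-SVP; a single barrier is another matter: its median move, 4.8 kcal/mol, is at least twice the gap's, 0.5 kcal/mol; what is counted is what the change of level does to a pair's gap, not the error of either level.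

The gap of this pair moves by 0.3 kcal/mol, which lies within the 0.9 kcal/mol that covers eight cases of ten; the pair's order holds: the (methoxycarbonyl)methyl member has the lower barrier at B3LYP-D3(BJ)/def2-SVP and at ωB97M-V/def2-TZVP.

How often such an estimate holds was counted on some computed cases of the class; for further cases it may hold less often.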